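I have a nitrile sulfide and an alkene carrying an aldehyde group: which bonds change when they react, and how high is the barrier?

Let us start at the reactant end of the path, with both molecules as drawn: `COC(=O)[C:1]#[N+:6][S-:8].C[C:3](C)=[CH:5]C=O>>COC(=O)[C:1]1=[N:6][S:8][C@H:5](C=O)[C:3]1(C)C`. As drawn, from left to right, this step is a 1,3-dipolar cycloaddition of a nitrile sulfide to an alkene.

It helps to read the drawing slowly, one partner at a time. In the left-hand partner, C1 carries the methyl ester group and is triple-bonded to N6. N6 bears a formal plus charge and is joined to S8, which bears a formal minus charge. C1 and S8 are the two ends of this three-atom chain. In the right-hand partner, C3 carries two methyl groups and is double-bonded to C5, and C5 carries the aldehyde group and one hydrogen.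

Now set the two sides of the arrow against each other. The product as drawn contains a five-membered ring with one nitrogen and one sulfur in it. Two bonds form, C1-C3 and S8-C5. C1-N6 goes from triple to double as drawn, C3-C5 drops to a single bond, and the formal charges on N6 and S8 are gone. The nitrogen-sulfur link stays in place, and the ester, aldehyde and methyl groups come through as drawn.

That leaves three things open. How high is the climb between the two ends? Where on the path does the transition state stand? And do C1-C3 and S8-C5 form together or one after the other?

We need two conventions for what comes. Throughout, energies are given in electronic energy at B3LYP-D3(BJ)/def2-SVP in the gas phase, unless something else is named, and a barrier is counted from the complex of the two partners. Likewise, bond orders are Wiberg bond orders in the IAO basis.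

Now we can walk along the path. The things to look at in the molecule are the two gaps that must close, one between C1 and C3, the other between S8 and C5.

1% into the stretch of the path in which the bonds change, the electronic energy at B3LYP-D3(BJ)/def2-SVP in the gas phase stands at 10.8 kcal/mol above the complex of the two partners; C1-C3 is 2.62 Å long (bond order 0.06), S8-C5 is 3.06 Å long (0.04).

Next comes the top of the climb. The calculation puts it at a barrier of 15.5 kcal/mol in electronic energy above the complex of the two partners at B3LYP-D3(BJ)/def2-SVP in the gas phase. Right beside it stands a barrier of 17.5 kcal/mol in electronic energy above the complex of the two partners at ωB97M-V/def2-TZVP//B3LYP-D3(BJ)/def2-SVP in the gas phase.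

Where does that top lie on the path? The transition state comes at 30% of the stretch of the path in which the bonds change. Judged by how far the bond changes have come, the transition state is early.

Now the question of timing, taking each new bond in turn. C1-C3 reaches half of its change at 41% of the stretch of the path in which the bonds change. For the other new bond, S8-C5 reaches half of its change at 54% of that stretch. As for the profile of the whole climb and descent, the path has a single stage.

Our next look at the molecule comes close to the end of the stretch, and again the two new bonds are the things to read.

99% into the stretch of the path in which the bonds change, the electronic energy at B3LYP-D3(BJ)/def2-SVP in the gas phase stands at 19.7 kcal/mol below the complex of the two partners; C1-C3 is 1.55 Å long (bond order 0.95), S8-C5 is 2.09 Å long (0.83). At 99% of that stretch the path is not yet at its end: the energy there lies 9.1 kcal/mol above the minimum at the product end of the path. The calculation gives a -28.8 kcal/mol reaction energy in electronic energy between the minima at the two ends of the path at B3LYP-D3(BJ)/def2-SVP in the gas phase. This step's reaction energy is better taken from ωB97M-V/def2-TZVP, which on the same geometries gives -42.9 kcal/mol.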